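Let us start with what the forecaster could see, and what not. It had the two drawn molecules, the drawn product, the bonds that change, and the question; of the calculation it had nothing. To fix the names, partner A is `C[CH:2]=[N+:6]=[N-:1]`, which bears N1, C2 and N6, and partner B is `C[C:9](C)=[CH:5]C=O`, which bears C5 and C9. In partner A the carbon C2 bears a methyl group and a hydrogen, N6 sits in the middle with the formal positive charge, and N1 is the terminal nitrogen with the formal negative charge. In partner B the carbon C9 bears two methyl groups and C5 bears the aldehyde group. The whole reaction as drawn is `C[CH:2]=[N+:6]=[N-:1].C[C:9](C)=[CH:5]C=O>>C[C@H:2]1[N:6]=[N:1][C@H:5](C=O)[C:9]1(C)C`. Two new bonds are needed: C2-C9 forms and N1-C5 forms, and the product is a ring of five atoms.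

Now the reasoning from the drawings alone. The forecaster thought of C2 as the nucleophilic end of partner A and of N1 as the electrophilic end. It mistook C5 for the electron-poor carbon of the alkene and C9 for the electron-rich one, when in fact the aldehyde group makes the far carbon, C9, the electron-poor one. The forecaster concluded from this mistaken premise that the pairing given here would run against the polarity of partner B, which it actually matches, and reasoned separately that the two methyl groups on C9 would resist a close approach of C2. The forecaster argued that both effects should push the barrier up relative to the opposite orientation. For the geometry, the forecaster expected the bond to the aldehyde-bearing carbon to be the more advanced, so N1-C5 should be the shorter contact and C2-C9 the longer one. The forecaster also reasoned that a strongly exothermic ring closure with two new sigma bonds should have an early transition state, and that both new bonds would still be long there.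

We turn to the optimised saddle point, where the aldehyde's carbonyl group is s-cis to the reacting C5-C9 double bond and the reacting atoms form a ring of five atoms. The carbon-carbon contact comes up with a C2-C9 distance of 2.14 Å at the transition state. The forecast of 2.40 Å for C2-C9 is 0.26 Å longer than the calculated value. On the other side of the ring we find an N1-C5 distance of 2.48 Å. For this contact, the forecast of 2.20 Å for N1-C5 is 0.28 Å shorter than the calculated value. For scale, the relaxed ring has a C2-C9 distance of 1.55 Å at the product end of the path and an N1-C5 distance of 1.52 Å.

How far have the bonds come? A word on conventions: bond orders are Wiberg bond orders in the IAO basis and charges are IAO charges, at B3LYP-D3(BJ)/def2-SVP. In these terms C2-C9 has covered 42% of the way to its product bond order at the transition state, and N1-C5 has covered 22% of the way to its product bond order. Averaging is done for us: the two forming bonds have made 32% of their change in bond order on average. As to where the saddle point lies on the way, the blind forecast that the transition state would be early holds: the saddle point is early.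

The motion across the saddle point has a single imaginary frequency of 389i cm-1, and within it C2-C9 makes up 72% of the stretching of the two forming bonds in the imaginary mode. We also note the flow of charge: partner A has given up 0.20 e of charge at the transition state.

Now the energies, and here we need the convention: unless something else is named, an energy here is an electronic energy at ωB97M-V/def2-TZVP on geometries from B3LYP-D3(BJ)/def2-SVP in the gas phase, and a barrier is counted from the separated molecules. We can look at the cost of bending each molecule: the 16.1 kcal/mol of electronic energy to distort partner A, the 13.0 kcal/mol of electronic energy to distort partner B and the electronic interaction energy of -20.5 kcal/mol between them add up to the barrier of 8.6 kcal/mol in electronic energy above the separated molecules at B3LYP-D3(BJ)/def2-SVP in the gas phase. The ring closure ends with a reaction energy of -35.2 kcal/mol in electronic energy between the separate, relaxed molecules of the two sides at ωB97M-V/def2-TZVP//B3LYP-D3(BJ)/def2-SVP in the gas phase. For the climb itself the calculation gives a barrier in electronic energy above the separated molecules at ωB97M-V/def2-TZVP//B3LYP-D3(BJ)/def2-SVP in the gas phase that comes to 11.4 kcal/mol. The blind forecast of 18.0 kcal/mol for the barrier in electronic energy above the separated molecules at ωB97M-V/def2-TZVP//B3LYP-D3(BJ)/def2-SVP in the gas phase lies 6.6 kcal/mol over the calculated value.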